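All the forecaster could see was the drawing of this step and the list of bonds that change; it saw no number from the calculation. The step as drawn is `[H]/N=[N:3]/[CH:8](O)[C:1](C)(C)[CH3:6]>>C[C:1](C)=[CH:8]O.[H]/N=[N:3]\[CH3:6]`.

C1 is a quaternary carbon carrying three methyl groups, and one of them is C6. C8 sits next to C1 and carries the hydroxyl group and N3 of the diazene unit. Reading across the arrow, C6 moves from C1 onto N3. C1-C6 breaks, C6-N3 forms, C8-N3 breaks, and C1-C8 rises to a double bond in the enol. The reacting atoms C6, C1, C8 and N3 form a ring of four atoms at the transition state.

The forecaster reasoned that moving a saturated carbon group across a four-atom ring should be hard. It reasoned that the methyl would have to pass through a geometry with one carbon bonded to two centers at once, with poor orbital overlap. It thought the shift would be among the most costly motions of its kind. The forecaster expected the two methyls left on C1 and the hydroxyl on C8 to help only a little. The forecaster reasoned that the step would trade a carbon-carbon single bond and a carbon-nitrogen bond for a new carbon-nitrogen bond plus a carbon-carbon pi bond, so the energy balance should sit close to even and the transition state should lie roughly midway. The forecaster judged how high the barrier would be and how far C1-C6 and C8-N3 would stretch at the transition state, and it expected a central transition state.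

Now for the calculation. To set the terms, what follows is electronic energy at ωB97M-V/def2-TZVP on geometries from B3LYP-D3(BJ)/def2-SVP in the gas phase wherever nothing else is named, with each barrier counted from the minimum at the reactant end of the path. The barrier in electronic energy above the minimum at the reactant end of the path in the gas phase, always with the saddle point and the minima on both sides as optimised at B3LYP-D3(BJ)/def2-SVP, comes to 75.1 kcal/mol at B3LYP-D3(BJ)/def2-SVP, 83.7 kcal/mol at M06-2X/def2-TZVP and 84.8 kcal/mol at ωB97M-V/def2-TZVP. The blind forecast of 58.0 kcal/mol for the barrier in electronic energy above the minimum at the reactant end of the path at ωB97M-V/def2-TZVP//B3LYP-D3(BJ)/def2-SVP in the gas phase came out 26.8 kcal/mol too low.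

The methyl has to leave C1, and that bond comes up next. The path opens with C1-C6 at 1.54 Å at the reactant end of the path and reaches C1-C6 at 2.33 Å at the transition state. The forecast of 2.15 Å for C1-C6 came out 0.18 Å too short.

The other bond that breaks is C8-N3. The path opens with C8-N3 at 1.47 Å at the reactant end of the path and then has C8-N3 at 1.51 Å at the transition state. The forecast of 2.00 Å for C8-N3 came out 0.49 Å too long.

The new bond to the methyl carbon comes in with C6-N3 at 1.94 Å, and the path closes with C6-N3 at 1.46 Å at the product end of the path.

Lengths tell a chemist only part of the story, so bond orders and charges come in here. As a yardstick, by bond order is meant the Wiberg bond order in the IAO basis, by charge the IAO charge, at B3LYP-D3(BJ)/def2-SVP. The computed structure has C6-N3 with a bond order of 0.52 at the transition state, C1-C6 with a bond order of 0.34 and C8-N3 with a bond order of 0.88. The carbon-carbon bond of the coming enol stands as C1-C8 with a bond order of 1.03. C6-N3 has covered 50% of the way to its product bond order, while C1-C6 has covered 66% of the way to its product bond order. C8-N3 has covered 10% of the way to its product bond order. The three forming and breaking bonds have made 42% of their change in bond order on average.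

The moving carbon starts as C6 with a charge of -0.39 e at the reactant end of the path and appears as C6 with a charge of -0.38 e at the transition state. The nitrogen that receives it starts as N3 with a charge of -0.14 e at the reactant end of the path and appears as N3 with a charge of -0.06 e at the transition state.

Now the sequence of events. Along the path C1-C6 changes before C8-N3, and along the path C6-N3 changes before C8-N3. The path runs in two stages through a single transition state, with no minimum between them. The saddle point comes with a synchronicity of 0.61 at the transition state.

What about the position of the transition state on the path? The blind forecast that the transition state would be central holds: this is a central transition state.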